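The forecaster's first thought on seeing `CC[C:5]#[N+:2][CH2-:1].CC[CH:6]=[C:7](C)C>>CC[C:5]1=[N:2][CH2:1][C:7](C)(C)[C@H:6]1CC` was that C1 should behave as a carbanion-like end and C5 as an electrophilic carbon beside the positive nitrogen, a premise that is probably mistaken, since the nucleophilic end of such a nitrile ylide is usually the nitrile carbon, here C5. As drawn, from left to right, this step is a 1,3-dipolar cycloaddition of a nitrile ylide to an alkene. Partner A is `[CH2-:1][N+:2]#[C:5]CC`, which bears C1, N2 and C5, and partner B is `CC[CH:6]=[C:7](C)C`, which bears C6 and C7.

Let us read the drawing slowly, on the board, atom by atom. In partner A, C1 is a methylene with the negative formal charge, N2 has the positive one, and C5 is joined to N2 by a triple bond and carries an ethyl group. In partner B, C6 and C7 share the double bond. C6 holds one hydrogen and an ethyl group, and C7 holds two methyl groups. Two bonds form, C5-C6 and C1-C7. The product is drawn with a five-membered ring that contains one nitrogen.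

The forecaster reasoned that C6 would be the nucleophilic end of the alkene, since attack through it would put developing positive character on the tertiary C7. Having taken C5 to be electrophilic, it expected the filled pi orbital of the alkene to reach from C6 toward C5. The forecaster judged that C7 would be the less electrophilic end, and that its two methyl groups would hinder the bond to C1. So C5-C6 should stand distinctly shorter than C1-C7 at the saddle point.

The forecaster argued that a bent ylide already poised for bonding should meet the alkene readily. The methyl groups on C7 and the ethyl group on C6 should push the barrier upward, while the pairing of the alkene with C5 should hold that push in check. Long forming bonds and a strongly exothermic ring closure should place the transition state early on the path.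

Now we put the forecast aside and open the calculation. We begin at the saddle point, which has a single imaginary frequency of 346i cm-1. The path runs in one stage.

We take the bond between the two carbons that carry ethyl groups. The optimised structure has C5-C6 at 2.40 Å at the transition state. The forecast of 2.25 Å for C5-C6 came out 0.15 Å too short, which counts as a hit.

Now we move across the ring to the methylene and the carbon with the two methyl groups. Here the structure shows C1-C7 at 2.51 Å. The forecast of 2.60 Å for C1-C7 came out 0.09 Å too long, which counts as a hit.

For scale, we look along the path to the closed ring, where we find C5-C6 at 1.53 Å at the product end of the path and C1-C7 at 1.55 Å. We can also ask how the motion over the saddle point is shared out. C5-C6 makes up 29% of the stretching of the two forming bonds in the imaginary mode, and C1-C7 makes up 71% of the stretching of the two forming bonds in the imaginary mode.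

Lengths are one yardstick, and we want a second one on the board. Here the bond orders are of Wiberg's kind, in the IAO basis and the charges are IAO charges, at B3LYP-D3(BJ)/def2-SVP. The two new links carry a bond order of 0.24 for C5-C6 at the transition state and a bond order of 0.23 for C1-C7. Two bonds already present in the partners carry a bond order of 1.62 for C6-C7 and a bond order of 1.43 for C1-N2. C5-C6 and C1-C7 are about equally far along at the transition state. On average the two forming bonds stand at 24% of their change in bond order at the transition state, and the blind forecast that the transition state would be early holds: the saddle point is early.

Next we follow the electrons between the two molecules. Partner A has given up 0.09 e of charge at the transition state, and partner B has taken up 0.09 e of charge at the transition state. For the net flow of charge, the forecaster's guess that the alkene would donate to the ylide does not hold. On the orbital side of the board, the gap from the HOMO of partner A to the LUMO of partner B at B3LYP-D3(BJ)/def2-SVP, 5.9 eV, is smaller than the gap from the HOMO of partner B to the LUMO of partner A at B3LYP-D3(BJ)/def2-SVP, 6.2 eV.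

That leaves the energies, and we should fix our convention before writing any down. Here what follows is electronic energy at ωB97M-V/def2-TZVP on geometries from B3LYP-D3(BJ)/def2-SVP in the gas phase, with each barrier counted from the separated molecules, wherever nothing else is named. Over the whole step, the calculation arrives at a -76.3 kcal/mol reaction energy between the separate, relaxed molecules of the two sides, in electronic energy at ωB97M-V/def2-TZVP//B3LYP-D3(BJ)/def2-SVP in the gas phase.

Each partner has to be reshaped to reach the saddle point, and we can write that cost on the board partner by partner. The electronic distortion energy of partner B at B3LYP-D3(BJ)/def2-SVP in the gas phase, 6.8 kcal/mol, is smaller than that of partner A, 11.8 kcal/mol. The two reshaped partners then attract each other, and the balance can be written in one line. The 11.8 kcal/mol of electronic energy to distort partner A, the 6.8 kcal/mol of electronic energy to distort partner B and the electronic interaction energy of -11.4 kcal/mol between them add up to the barrier of 7.2 kcal/mol in electronic energy above the separated molecules at B3LYP-D3(BJ)/def2-SVP in the gas phase.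

One height remains for us to write down, the climb from the separated molecules. For it we have a barrier that comes to 10.3 kcal/mol above the separated molecules, in electronic energy at ωB97M-V/def2-TZVP//B3LYP-D3(BJ)/def2-SVP in the gas phase. The blind forecast of 11.0 kcal/mol for the barrier in electronic energy above the separated molecules at ωB97M-V/def2-TZVP//B3LYP-D3(BJ)/def2-SVP in the gas phase came out 0.7 kcal/mol too high, which counts as a hit.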